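What is the barrier of the step `CO[C:7]([CH:8]=[CH2:2])=[CH2:6].O=C1C=CC(=O)[CH:5]=[C:1]1Cl>>CO[C:7]1=[CH:8][CH2:2][C@@:1]2(Cl)C(=O)C=CC(=O)[C@H:5]2[CH2:6]1`, and from where and at which level is it counted?

In the diene `[CH2:2]=[CH:8][C:7](=[CH2:6])OC` the methoxy group sits on C7, an inner carbon, and C2 and C6 are the methylene ends. In the dienophile `O=C1C=CC(=O)[C:1](Cl)=[CH:5]1` the chlorine sits on C1, and C1 and C5 each stand next to a carbonyl carbon. The step drawn here, read from left to right, is a Diels-Alder reaction. Two bonds form, C2-C1 and C6-C5. C8-C7 rises to a double bond, while C2-C8, C7-C6 and C1-C5 each drop to a single bond. At the transition state the reacting atoms form a ring of six atoms, on the exo path.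

The forecaster reasoned that the methoxy group would raise the diene's filled frontier orbital and make C6 the nucleophilic end. The forecaster judged that the two carbonyl groups and the chlorine would make the dienophile strongly electron-poor. The forecaster reasoned that this match should bring the barrier down for a thermal addition. It thought the chlorine would add some cost at C1. The forecaster argued that trading two pi bonds for two sigma bonds should be strongly downhill. It thought that lost conjugation in the ring and the new chlorine-bearing quaternary carbon would temper that release.

A barrier needs a convention before it has a value: energies are given in electronic energy at ωB97M-V/def2-TZVP//B3LYP-D3(BJ)/def2-SVP in the gas phase and a barrier is counted from the separated molecules, unless something else is named. For this step the calculation gives a barrier of 17.7 kcal/mol at ωB97M-V/def2-TZVP//B3LYP-D3(BJ)/def2-SVP in the gas phase, in electronic energy, above the separated molecules. The blind forecast of 14.0 kcal/mol for the barrier in electronic energy above the separated molecules at ωB97M-V/def2-TZVP//B3LYP-D3(BJ)/def2-SVP in the gas phase was 3.7 kcal/mol too low.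

The count can also start from the complex of the two partners, and from there the calculation finds a barrier of 23.5 kcal/mol at ωB97M-V/def2-TZVP//B3LYP-D3(BJ)/def2-SVP in the gas phase, in electronic energy, above the complex of the two partners. Counted from the complex of the two partners the barrier in electronic energy at B3LYP-D3(BJ)/def2-SVP in the gas phase is 8.9 kcal/mol higher than counted from the separated molecules. One caution: in a basis of this size each partner borrows the other's basis functions once the two are close, which lowers the complex and the transition state by a few kcal/mol against the separated molecules (basis-set superposition).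

Now the level of theory. One set of structures, the saddle point and the minima on both sides as optimised at B3LYP-D3(BJ)/def2-SVP, gives a barrier in electronic energy above the separated molecules in the gas phase of 10.6 kcal/mol at B3LYP-D3(BJ)/def2-SVP, 10.0 kcal/mol at B3LYP-D3(BJ)/6-31G(d), 8.1 kcal/mol at PBE0-D3(BJ)/def2-SVP and 17.7 kcal/mol at ωB97M-V/def2-TZVP. Set against the level of the geometries, from B3LYP-D3(BJ)/def2-SVP to B3LYP-D3(BJ)/6-31G(d)//B3LYP-D3(BJ)/def2-SVP the barrier, counted from the separated molecules, moves by 0.6 kcal/mol: the two values count as about the same; both barriers are in electronic energy in the gas phase. Likewise, from B3LYP-D3(BJ)/def2-SVP to PBE0-D3(BJ)/def2-SVP//B3LYP-D3(BJ)/def2-SVP the barrier, counted from the separated molecules, falls by 2.5 kcal/mol; both barriers are in electronic energy in the gas phase.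

The step leads to the product with a reaction energy of -31.1 kcal/mol at B3LYP-D3(BJ)/def2-SVP in the gas phase, in electronic energy, between the minima at the two ends of the path. Next comes a reaction energy of -35.5 kcal/mol at ωB97M-V/def2-TZVP//B3LYP-D3(BJ)/def2-SVP in the gas phase, in electronic energy, between the minima at the two ends of the path. The same step also has a reaction energy of -46.1 kcal/mol at ωB97M-V/def2-TZVP//B3LYP-D3(BJ)/def2-SVP in the gas phase, in electronic energy, between the separate, relaxed molecules of the two sides. The blind forecast of -33.0 kcal/mol for the reaction energy in electronic energy between the separate, relaxed molecules of the two sides at ωB97M-V/def2-TZVP//B3LYP-D3(BJ)/def2-SVP in the gas phase was 13.1 kcal/mol too high.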